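Which bonds change when this selenium compound comes apart, and what margin do I keep on the barrier of a further reaction of its class?

Start from the groups on the reacting atoms, as drawn: `COC(OC)[CH2:2][CH2:8][Se@:3](C)=[O:9]>>COC(OC)[CH:2]=[CH2:8].C[Se:3][OH:9]`.

As drawn, from left to right, this step is a selenoxide syn elimination.

Take the left side along its open chain. At one end stands a carbon bearing two methoxy groups and one hydrogen. That carbon is joined to C2, a methylene carbon, and one of the two hydrogens on C2 is the named H2. The methoxy groups therefore sit on the neighbour of C2, and neither carries a label. C2 is joined to C8, a second methylene carbon, and C8 is joined to Se3. Besides C8, Se3 carries a methyl group and a doubly bonded oxygen, O9, and the drawing marks a definite handedness at Se3.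

Now compare the two sides of the arrow. One molecule stands on the left and two stand on the right. C8-Se3 breaks, and this separates the selenium atom from the carbon chain. H2-C2 breaks too. H2-O9 forms. C2-C8 rises to a double bond, and Se3-O9 drops to a single bond. That makes two bonds broken, one formed and two changed in order, all in the same step. The methoxy groups and the methyl group on Se3 are drawn the same on both sides.

The right side holds a new double bond between C2 and C8: C2 bears one hydrogen and the carbon with the two methoxy groups, and C8 bears two hydrogens. In the second product, Se3 bears its methyl group and O9, and O9 bears the former H2.

In this class one molecule passes through the saddle point; level, geometries and harmonic frequencies: B3LYP-D3(BJ)/def2-SVP, gas phase; both barriers count from the reactant at its lowest located minimum.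

Zero-point energy is what a molecule's vibrations keep at absolute zero; a barrier takes in its change from starting point to saddle point.

19.2 kcal/mol in electronic energy, 15.3 kcal/mol with zero-point energy: a correction of -3.9 kcal/mol.

Four in five of 69 counted reactions of the class show a correction from -3.9 kcal/mol to -3.3 kcal/mol, median -3.6 kcal/mol.

A margin of 0.3 kcal/mol around the electronic barrier less 3.6 kcal/mol took in at least four in five of these reactions: keep it for a further reaction.

For this reaction the median correction gives 15.6 kcal/mol, the computed barrier 15.3 kcal/mol: a gap of 0.3 kcal/mol, inside the margin.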